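I start with what sits on the reacting atoms, and I take the methoxy member as drawn: `C/[N+:1]([CH2-:10])=[CH:5]/[C:7](C)=[O:6].CO[C:4]#[C:3]C>>CO[C:4]1=[C:3](C)[CH2:10][N:1](C)[C@@H:5]1[C:7](C)=[O:6]`. The partner with the formal charges is `C/[N+:1]([CH2-:10])=[CH:5]/[C:7](C)=[O:6]`, and it is the same in all four members. N1 carries the plus charge and a methyl group. C10 carries the minus charge and bears two hydrogens and nothing else. C5 stands at the other end of that three-atom unit. It bears one hydrogen and the acetyl group, with C7 as the carbonyl carbon.

The other partner is an alkyne, here `CO[C:4]#[C:3]C`. C3 bears a methyl group in all four members. C4 bears the group that varies. The other three alkynes are `CS[C:4]#[C:3]C` for the methylthio member, `CC[C:4]#[C:3]C` for the ethyl member and `C[C:3]#[C:4]CO` for the hydroxymethyl member.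

Now the bond map. Two bonds form, C10-C3 and C5-C4. C4-C3 is drawn triple in the alkyne and double in the product, and N1-C5 goes from double to single. The product as drawn is a five-membered ring of one nitrogen and four carbons. I commit to that map for every member.

Where does the change sit? The varied group stands directly on C4, one end of the new C5-C4 bond. From C3 it is one bond away. I sort the members by the atom attached to C4. The methoxy member puts an oxygen there and the methylthio member a sulfur. The ethyl and hydroxymethyl members both put a methylene carbon there. That carbon bears a methyl group in the ethyl member and a hydroxyl in the hydroxymethyl member.

What should each group do to the barrier? Here is what a forecaster expected from the structures alone. The forecaster pictured C10 as the electron-rich end of the partner and C5 as the somewhat electron-poor end. The forecaster reasoned that the methoxy group would push electron density onto C3, the carbon that must bond to C10. It reasoned that this would put two nucleophilic centres together and would raise the accepting orbital of the alkyne. That member should have the highest barrier of the four. The forecaster thought that the methylthio group would be a much weaker donor into the triple bond and that it would lower the accepting orbital. The ethyl group would serve as the inert baseline, with the methylthio member expected below it. The forecaster judged the hydroxymethyl group mildly withdrawing. The forecaster argued that its hydroxyl could also reach toward the carbonyl oxygen of the acetyl group and would organize the transition state. That member should have the lowest barrier of the four.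

Now I need energies, and I fix the convention once: unless something else is named, an energy here is an electronic energy at ωB97M-V/def2-TZVP on geometries from B3LYP-D3(BJ)/def2-SVP in the gas phase and a barrier is counted from the separated molecules. The barriers come next. The blind forecast that the barriers would rise in the order the hydroxymethyl member, the methylthio member, the ethyl member and the methoxy member does not hold: in rising order of the barrier in electronic energy above the separated molecules at ωB97M-V/def2-TZVP//B3LYP-D3(BJ)/def2-SVP in the gas phase: the methylthio member, 5.5 kcal/mol; the methoxy member, 6.8 kcal/mol, and the hydroxymethyl member, 6.9 kcal/mol, about the same; the ethyl member, 9.2 kcal/mol. The series shows a range of 3.7 kcal/mol between the lowest and the highest value of the barrier in electronic energy above the separated molecules at ωB97M-V/def2-TZVP//B3LYP-D3(BJ)/def2-SVP in the gas phase in the series.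

What else changes from member to member? The first quantity I try is the reaction energy. In rising order of the reaction energy in electronic energy between the separate, relaxed molecules of the two sides at ωB97M-V/def2-TZVP//B3LYP-D3(BJ)/def2-SVP in the gas phase: the methoxy member, -79.1 kcal/mol; the hydroxymethyl member, -74.0 kcal/mol; the methylthio member, -72.6 kcal/mol; the ethyl member, -70.3 kcal/mol. Does the reaction energy go along with the barrier here?

Among the four members, in three of the five pairs that differ in both, the lower barrier in electronic energy above the separated molecules at ωB97M-V/def2-TZVP//B3LYP-D3(BJ)/def2-SVP in the gas phase goes with the lower reaction energy between the separate, relaxed molecules of the two sides, in the other two with the higher: the two do not go one way together.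

Next come the two forming bonds. One more convention is needed here: by bond order is meant the Wiberg bond order in the IAO basis, by charge the IAO charge, at B3LYP-D3(BJ)/def2-SVP. The transition state is early in all four members.

Where does C10-C3 stand in each member? In rising order of the length of C10-C3 at the transition state: the ethyl member, 2.24 Å, and the hydroxymethyl member, 2.24 Å, and the methylthio member, 2.25 Å, about the same; the methoxy member, 2.45 Å. I now take the two new bonds one member at a time, and I begin with the methoxy member. C5-C4 at the transition state of the methoxy member, 2.38 Å, is shorter than C10-C3, 2.45 Å. At the transition state of the methoxy member, C10-C3 and C5-C4 are about equally far along. The remaining members come one by one. C10-C3 at the transition state of the methylthio member, 2.25 Å, is shorter than C5-C4, 2.58 Å. C10-C3 at the transition state of the ethyl member, 2.24 Å, is shorter than C5-C4, 2.55 Å. C10-C3 at the transition state of the hydroxymethyl member, 2.24 Å, is shorter than C5-C4, 2.54 Å. Does the C5-C4 distance at the transition state go along with the barrier here?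

Among the four members, in two of the three pairs that differ in both, the lower barrier in electronic energy above the separated molecules at ωB97M-V/def2-TZVP//B3LYP-D3(BJ)/def2-SVP in the gas phase goes with the longer C5-C4 distance at the transition state, in the other one with the shorter: the two do not go one way together; in two further pairs the barrier differs though that distance does not.

Now the charges at the transition state. I begin with the two ends of the three-atom unit. The methoxy member has C5 with a charge of -0.19 e at the transition state of the methoxy member and C10 with a charge of -0.21 e. The ethyl member has C5 with a charge of -0.20 e at the transition state of the ethyl member and C10 with a charge of -0.20 e.

I move to the alkyne carbons, beginning with the one that bears the methyl group. In rising order of the charge on C3 at the transition state: the methoxy member, -0.17 e; the methylthio member, -0.09 e, and the ethyl member, -0.08 e, and the hydroxymethyl member, -0.07 e, about the same. Then comes the carbon that bears the varied group. In rising order of the charge on C4 at the transition state: the methylthio member, -0.26 e; the hydroxymethyl member, -0.10 e; the ethyl member, -0.07 e; the methoxy member, 0.09 e. Does the charge on C4 go along with the barrier here?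

Among the four members, in four of the five pairs that differ in both, the lower barrier in electronic energy above the separated molecules at ωB97M-V/def2-TZVP//B3LYP-D3(BJ)/def2-SVP in the gas phase goes with the more negative charge on C4 at the transition state, in the other one with the more positive.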